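What stays the same in both reactions is the chain and the ring that it closes: `CO[C:3](=[O:5])[N-:1][N+:9]#[C:8]C1OCCO1>>CO[c:3]1[o:5][c:8](C2OCCO2)[n:9][n:1]1`. In each, C3 carries a methoxy group and a double bond to O5, N1 bears the negative charge, N9 bears the positive charge, and N9 is triple-bonded to C8. One new bond is drawn: C8-O5 forms. The product, `COc1nnc(C2OCCO2)o1`, holds a five-membered ring of two nitrogens, two carbons and one oxygen.

What differs is the group on C8: the 1,3-dioxolan-2-yl ring in the reaction drawn, and pentafluorophenyl in the other, whose starting material is `CO[C:3](=[O:5])[N-:1][N+:9]#[C:8]c1c(F)c(F)c(F)c(F)c1F`. C8 gains a bond, and the varied group sits on C8 itself. Nothing can be claimed about this group until three things are known. Does a change on this atom alter the barrier at all? Does it alter the transition state at the new bond? Does it alter where the step ends?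

Energies need a stated footing before they can be compared: here the level is ωB97M-V/def2-TZVP//B3LYP-D3(BJ)/def2-SVP in the gas phase, energies are told in electronic energy and a barrier is measured from the minimum at the reactant end of the path, save where something else is named. On the barrier itself, going from the pentafluorophenyl member to the 1,3-dioxolan-2-yl member lowers the barrier in electronic energy above the minimum at the reactant end of the path at ωB97M-V/def2-TZVP//B3LYP-D3(BJ)/def2-SVP in the gas phase by 1.4 kcal/mol, from 8.3 kcal/mol to 6.9 kcal/mol.

One energy per member says little about the structure at the saddle point. The bond to examine next is C8-O5, the one that closes on the atom bearing the group. Its progress needs a yardstick: bond orders are Wiberg bond orders in the IAO basis, at B3LYP-D3(BJ)/def2-SVP. With the two transition states side by side, the share of its change in bond order that C8-O5 has made at the transition state of the pentafluorophenyl member, 22%, and that at the transition state of the 1,3-dioxolan-2-yl member, 20%, are about the same. Where on the path do these saddle points stand? In the calculation, the transition state is early in both members.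

Now the far end of the path, with the ring closed. Here the reaction energy in electronic energy between the minima at the two ends of the path at ωB97M-V/def2-TZVP//B3LYP-D3(BJ)/def2-SVP in the gas phase for the 1,3-dioxolan-2-yl member, -33.1 kcal/mol, is lower than that for the pentafluorophenyl member, -26.9 kcal/mol.

One check remains: how much does the barrier hang on the method? The geometry calculation supplies a second pair of values. The pentafluorophenyl member has a barrier of 12.0 kcal/mol in electronic energy above the minimum at the reactant end of the path at B3LYP-D3(BJ)/def2-SVP in the gas phase for the pentafluorophenyl member. The 1,3-dioxolan-2-yl member comes to a barrier of 9.7 kcal/mol in electronic energy above the minimum at the reactant end of the path at B3LYP-D3(BJ)/def2-SVP in the gas phase for the 1,3-dioxolan-2-yl member.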